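`CCO[C:7]1=[CH:3][C@@H:9]2O[C@H:5]1[CH:8]=[CH:6]2>>CCO[C:7]#[CH:3].o1[cH:9][cH:6][cH:8][cH:5]1`

`Fc1cc(F)cc([C:7]2=[CH:3][C@@H:9]3O[C@H:5]2[CH:8]=[CH:6]3)c1>>Fc1cc(F)cc([C:7]#[CH:3])c1.o1[cH:9][cH:6][cH:8][cH:5]1`

The two reactions drawn here belong to one class: read from left to right, each is a retro-Diels-Alder loss of an alkyne from a 7-oxanorbornadiene to a furan.

The single change between the two structures is the group on C7: the ethoxy member carries an ethoxy group there, bound through its oxygen atom, and the 3,5-difluorophenyl member carries a phenyl ring, bound through one ring carbon, with a fluorine atom on each of the two ring carbons meta to that attachment. The rest of the two reactants is identical. Each reactant is a six-membered carbon ring spanned by a one-atom oxygen bridge, and that ring holds two carbon-carbon double bonds. In the labelled drawing, C7 and C3 share one double bond and C6 and C8 share the other, while the bridgehead carbons C5 and C9 each carry the bridging oxygen and one hydrogen atom. C3 also carries one hydrogen atom. In both members, C9-C3 breaks and C5-C7 breaks. C7-C3 becomes a triple bond, C9-C6 and C8-C5 each rise to a double bond, and C6-C8 drops to a single bond. The varied group therefore sits directly on a reacting atom, C7, whereas the fluorine atoms of the 3,5-difluorophenyl member lie further off on the phenyl ring. C5, C8, C6, C9 and the bridging oxygen make up the furan ring, one product common to both members. The other product is a terminal alkyne of C7 and C3, with hydrogen on C3 and the varied group on C7.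

All barriers here come from one level, B3LYP-D3(BJ)/def2-SVP, in the gas phase; at 1.0 kcal/mol or less a gap counts as too close to call; one set of geometries, from B3LYP-D3(BJ)/def2-SVP, serves both kinds of energy, and the harmonic frequencies come from there too; either member's barrier starts from the reactant at its lowest located minimum; the free energies are for 298.15 K, each molecule taken as an ideal gas at 1 atm.

The ethoxy member's barrier stands at 42.5 kcal/mol and the 3,5-difluorophenyl member's at 35.0 kcal/mol in electronic energy: the 3,5-difluorophenyl member has the lower one, by 7.5 kcal/mol.

The ethoxy member comes to a barrier of 38.7 kcal/mol in free energy, the 3,5-difluorophenyl member to one of 30.9 kcal/mol: the 3,5-difluorophenyl member has the lower one, by 7.8 kcal/mol.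

Between electronic energy and free energy the two barriers move by -3.8 kcal/mol (the ethoxy member) and -4.1 kcal/mol (the 3,5-difluorophenyl member); the gap, the 3,5-difluorophenyl member's barrier less the ethoxy member's, goes from -7.5 kcal/mol to -7.8 kcal/mol: a move of 0.3 kcal/mol.

Across 202 counted pairs of 157 reactions in this class, the sizes of the moves have these medians: 3.7 kcal/mol for a barrier, 0.2 kcal/mol for a gap; for eight of ten gaps the move is 0.5 kcal/mol or less; 95 of the pairs have a gap that is called in electronic energy: in free energy the order is kept in 82 of these, turned round in none and too close to call in 13; this pair is among those counted.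

As for a further pair of this class, take the gap in electronic energy as the estimate of the gap in free energy, usually to within 0.5 kcal/mol; a single barrier is another matter: its median move, 3.7 kcal/mol, is at least twice the gap's, 0.2 kcal/mol; these numbers leave aside how near the harmonic treatment comes to the truth.

For this pair the gap's move is 0.3 kcal/mol: within the 0.5 kcal/mol of eight in ten; the 3,5-difluorophenyl member has the lower barrier in electronic energy and in free energy alike: the order holds.

How often such an estimate holds was counted on some computed cases of the class; for further cases it may hold less often.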